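`C[CH3:8].[H]/N=[C:7](/C)[O:6]O`

C7-C8, O6-H8, C8-H8 and C7-O6: these are the bonds that have to be made and broken in `C[CH3:8].[H]/N=[C:7](/C)[O:6]O>>[H]/N=[C:7](/C)[CH2:8]C.O[OH:6]`. Sorted by what happens to the bonds, this step stands with steps that start from two molecules, from a public data set, recomputed alike, in which likewise a carbon-carbon bond forms, a hydrogen-oxygen bond forms, a carbon-hydrogen bond breaks and a carbon-oxygen bond breaks. In the steps of one class the same bonds change and the same ones share an atom; the members have at most 10 non-hydrogen atoms. What are the two molecules? One is ethane, two methyl groups joined by a single carbon-carbon bond, and C8 is one of its carbons, carrying H8 and two further hydrogens. The other has C7 at its centre: C7 bears a methyl group, a double bond to a nitrogen that carries one hydrogen, and O6. O6 is bonded to a further oxygen that ends in a hydrogen. How do the atoms trade partners? C8-H8 breaks and O6-H8 forms, which hands H8 from carbon to oxygen. C7-O6 breaks and C7-C8 forms, which hands C7 from oxygen to carbon. Where are the reacting atoms at the saddle point? C7, C8, H8 and O6 stand in a ring of four atoms there. What comes out? The new C7-C8 bond joins an ethyl group to C7, giving an imine in which C7 bears the methyl group, the ethyl group and the double bond to nitrogen. O6 now bears the former H8 beside the further oxygen, and that molecule is hydrogen peroxide. Barriers from the separated molecules, in electronic energy, in the gas phase, on geometries optimised at B3LYP-D3(BJ)/def2-SVP. The barrier of this step: 82.7 kcal/mol at M06-2X/def2-TZVP; 82.2 kcal/mol at ωB97M-V/def2-TZVP; the move, -0.5 kcal/mol. Over 72 steps of the class, computed alike, that change has a median of -0.8 kcal/mol; its middle eight tenths run from -1.4 kcal/mol to -0.3 kcal/mol: this step lies inside that span. For a next step computed alike expect the barrier at ωB97M-V/def2-TZVP within 0.6 kcal/mol of its barrier at M06-2X/def2-TZVP plus the class's median: eight of ten or more of the counted steps lay inside. With nothing added this step's barriers at M06-2X/def2-TZVP and at ωB97M-V/def2-TZVP lie 0.5 kcal/mol apart; with the median added the sum reads 81.9 kcal/mol and misses by 0.3 kcal/mol: within the allowance. The 72 steps counted include this step.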